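Start with what sits on and next to the reacting atoms in this one: `FC(F)(F)[C:9]#[N+:2][O-:7].O=C1C=C(Br)C(=O)[CH:3]=[CH:5]1>>O=C1C=C(Br)C(=O)[C@H:3]2[C:9](C(F)(F)F)=[N:2][O:7][C@@H:5]12`.

As drawn, from left to right, this step is a 1,3-dipolar cycloaddition of a nitrile oxide to an alkene.

The left-hand molecule, `[O-:7][N+:2]#[C:9]C(F)(F)F`, is trifluoroacetonitrile oxide. C9 bears the trifluoromethyl group and is triply bonded to N2, which carries the formal plus charge; N2 is bonded to O7, which carries the formal minus charge. The right-hand molecule, `O=C1[CH:5]=[CH:3]C(=O)C(Br)=C1`, is bromobenzoquinone, a six-membered ring with two carbonyl groups opposite each other. C3 and C5 are the two carbons of the ring double bond with no bromine on it. Each bears one hydrogen, and each is bonded to a carbonyl carbon. Bromine sits on the other ring double bond, on the carbon directly beyond the carbonyl group attached to C3. The carbon directly beyond the carbonyl group attached to C5 bears a hydrogen.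

Two bonds form: C9-C3 at the ring carbon on the bromine's side, and O7-C5 at the other one. C3-C5 drops to a single bond. C9-N2 is drawn triple on the left and double on the right, and the product has no formal charges. C3, C9, N2, O7 and C5 make up a five-membered ring in the product, fused to the six-membered ring along C3-C5. C3 and C5 are drawn there as stereocentres, each still bearing its hydrogen.

The structures are the gas-phase ones throughout, and a solvent model is laid on them in single-point calculations; the barriers told here are electronic energies, all at B3LYP-D3(BJ)/def2-SVP; a barrier is counted from the separated molecules.

This step's barrier is 5.5 kcal/mol in the gas phase and 5.8 kcal/mol in a conductor-like polarizable continuum model of acetonitrile: a change of +0.3 kcal/mol.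

Looking at all 1,540 counted steps of this class, the median shift of the barrier is +1.6 kcal/mol; eight of ten lie between +0.8 kcal/mol and +3.0 kcal/mol; this step belongs to those counted and lies below that span.

If a further step of this class is in question, the estimate of the barrier in the conductor-like model of acetonitrile is the value in the gas phase plus 1.6 kcal/mol, in most cases within 1.4 kcal/mol, the span's greatest distance from the median; such a margin leaves the continuum model's own error aside; with 1.4 kcal/mol of margin on 1.6 kcal/mol, eight cases of ten share the sign of the shift, while its size runs from +0.8 kcal/mol to +3.0 kcal/mol.

This step's barrier by the rule is 5.5 kcal/mol plus 1.6 kcal/mol, which is 7.1 kcal/mol; in the conductor-like model of acetonitrile the calculation finds 5.8 kcal/mol, so that 1.3 kcal/mol lies between the two, inside the margin; with nothing added the gap would be 0.3 kcal/mol: on this step the rule does worse than leaving the barrier as it is; a step past the span's end nearer the median may still be inside the margin, which goes by the longer side.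

How often such an estimate holds was counted on some computed cases of the class; for further cases it may hold less often.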